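`C1CO[B:9]([CH2:8][CH:2]=[CH2:1])O1.CC[CH:5]=[O:3]`

Start with the ring where the bonds change: six reacting atoms, B9, C8, C2, C1, C5 and O3, taken from the step as drawn, `C1CO[B:9]([CH2:8][CH:2]=[CH2:1])O1.CC[CH:5]=[O:3]>>CC[C@H:5]([CH2:1][CH:2]=[CH2:8])[O:3][B:9]1OCCO1`. As drawn, from left to right, this step is an allylboration of an aldehyde.

Two molecules stand on the left. One is a boron compound: B9 belongs to a five-membered ring closed by two oxygens and a two-carbon bridge, and its third substituent is an allyl chain, attached through C8, with C2 in the middle and C1 as the terminal methylene of the double bond. The other is propanal, with C5 as the aldehyde carbon, carrying one hydrogen and an ethyl group, and O3 as its oxygen. One molecule stands on the right: the boron ring now carries O3, and O3 leads to C5. Two bonds are new there: C1-C5 joins carbon to carbon, and B9-O3 joins boron to the aldehyde's oxygen. One bond is gone: C8-B9 breaks. O3-C5 drops to a single bond. In the chain, C1-C2 drops to a single bond and C2-C8 rises to a double bond. Watch the labels here: the carbon attached to C5 is C1, the end of the chain away from boron, and C8 is the terminal methylene of the new double bond. C5 carries four different groups on the right and is drawn as one configuration.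

A reaction energy here is the product side's energy less the reactant side's, taken between the separate, relaxed molecules of the two sides; a single level serves throughout, B3LYP-D3(BJ)/def2-SVP in the gas phase, for geometries and harmonic frequencies too; in this class two molecules become one; free energies are for ideal gases at 298.15 K, each species at 1 atm. In electronic energy the reaction energy is -42.2 kcal/mol, in free energy -23.6 kcal/mol: this step's correction comes to +18.6 kcal/mol. The entropy term alone comes to +15.2 kcal/mol: the product is one molecule where two moved and turned freely, and that motion is now vibration; zero-point energy and thermal enthalpy make up the other +3.4 kcal/mol of the correction. Leaving the class aside and counting all 22,021 computed steps in which two molecules become one, none larger than 28 non-hydrogen atoms, around a median of +18.1 kcal/mol, four in five of the corrections lie from +16.1 kcal/mol to +19.7 kcal/mol; for a step whose class is not counted, that gives: electronic reaction energy plus 18.1 kcal/mol, margin 2.0 kcal/mol. That margin comes from the classes counted, most of them cycloadditions, and does not hold for every class: many steps that join two molecules add only about 15 kcal/mol. Within the class, over 98 counted steps, the correction has its median at +16.9 kcal/mol; +15.9 kcal/mol to +18.5 kcal/mol holds four of five; the step told here stands over that range. The finer rule puts the reaction energy in free energy of a further step of the class at its electronic reaction energy plus 16.9 kcal/mol, margin 1.6 kcal/mol, that range's farthest reach from its median; the margins told here describe the correction's spread, not the reaction energy's accuracy. On this step the coarser rule gives -24.1 kcal/mol against -23.6 kcal/mol computed: 0.5 kcal/mol apart, inside the coarser rule's margin of 2.0 kcal/mol. With the class's median instead, -42.2 kcal/mol plus 16.9 kcal/mol makes -25.3 kcal/mol, 1.7 kcal/mol away from the computed -23.6 kcal/mol, outside the class's margin of 1.6 kcal/mol; the nearer estimate is the coarser one.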